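`CC(=O)c1ccc([C:7]2=[CH:2][CH:9]=[CH:5][C@@H:8]2[SiH3:4])cc1>>CC(=O)c1ccc([C@@:7]2([SiH3:4])[CH:2]=[CH:9][CH:5]=[CH:8]2)cc1`

`CO[C:7]1=[CH:2][CH:9]=[CH:5][C@@H:8]1[SiH3:4]>>CO[C@@:7]1([SiH3:4])[CH:2]=[CH:9][CH:5]=[CH:8]1`

The two reactions drawn here belong to one class: read from left to right, each is a [1,5]-sigmatropic shift of a silyl group around a cyclopentadiene ring.

Both members start from a cyclopentadiene, a ring of five carbon atoms with two double bonds and one saturated ring carbon. In both, the ring runs C7, C2, C9, C5, C8 and back to C7. C7-C2 and C9-C5 are the double bonds of the reactant, and the saturated carbon is C8, which bears one hydrogen and the silyl group with its silicon, Si4. The reacting bonds are alike in the two members. Si4-C7 forms and Si4-C8 breaks. C7-C2 drops to a single bond and C9-C5 drops to a single bond, while C2-C9 rises to a double bond and C8-C5 rises to a double bond.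

The one group that is changed is the group on C7. In the 4-acetylphenyl member, C7 bears a benzene ring through one of its carbons, with an acetyl group at the para position of that benzene ring. In the methoxy member, C7 bears an oxygen, and that oxygen bears a methyl group. Either way the group stands directly on C7, the atom that takes up the new bond to silicon, and C7 is bonded to C8, the atom that gives up its bond to silicon. Each product is again a cyclopentadiene, now with C7 as its saturated ring carbon, bearing the silyl group and the varied group side by side, and with C8 as a doubly bonded ring carbon that keeps its hydrogen.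

The geometries come from B3LYP-D3(BJ)/def2-SVP for both levels; either member's barrier starts from the reactant at its lowest located minimum; the numbers compared are electronic energies in the gas phase; no lower barrier is named where the two lie within 1.0 kcal/mol.

The 4-acetylphenyl member comes to a barrier of 17.3 kcal/mol at B3LYP-D3(BJ)/def2-SVP, the methoxy member to one of 20.9 kcal/mol; between the two lies a gap of 3.6 kcal/mol, the 4-acetylphenyl member being the lower.

At B3LYP-D3(BJ)/def2-TZVP the barrier is 16.8 kcal/mol for the 4-acetylphenyl member and 20.3 kcal/mol for the methoxy member: the two lie 3.5 kcal/mol apart, and the 4-acetylphenyl member has the lower barrier.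

Set against B3LYP-D3(BJ)/def2-SVP, B3LYP-D3(BJ)/def2-TZVP moves the 4-acetylphenyl member's barrier by -0.5 kcal/mol and the methoxy member's by -0.6 kcal/mol; the gap, the methoxy member's barrier less the 4-acetylphenyl member's, goes from +3.6 kcal/mol to +3.5 kcal/mol: a move of 0.1 kcal/mol.

Over 132 counted pairs, made of 107 reactions of this class, a barrier's move has a median size of 0.4 kcal/mol, a gap's move one of 0.3 kcal/mol, and eight of ten gaps move by no more than 0.6 kcal/mol; where the gap is called at B3LYP-D3(BJ)/def2-SVP, in 98 pairs, the order holds at B3LYP-D3(BJ)/def2-TZVP in 93, turns in none and is too close to call in 5; the count holds this pair too.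

Where a further pair of the class comes in, the gap at B3LYP-D3(BJ)/def2-TZVP is estimated as the gap at B3LYP-D3(BJ)/def2-SVP, plus or minus 0.6 kcal/mol in eight cases of ten; a single barrier moves further, though by less than twice as much: 0.4 kcal/mol in the median against 0.3 kcal/mol; how true either level is lies outside these numbers.

The gap of this pair moves by 0.1 kcal/mol, which lies within the 0.6 kcal/mol of eight in ten; the order of the two holds, with the 4-acetylphenyl member the lower at B3LYP-D3(BJ)/def2-SVP as at B3LYP-D3(BJ)/def2-TZVP.

How often such an estimate holds was counted on some computed cases of the class; for further cases it may hold less often.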